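Which bonds change when this selenide meets this peracid?

Look at the reacting atoms in `C[Se:2]C.C[C:1](=[O:4])[O:9][OH:3]>>C[Se:2](C)=[O:3].C[C:1]([OH:4])=[O:9]`: Se2 carries two methyl groups, while C1 carries a methyl group, O4 by a double bond and O9 by a single bond. O9 is joined to O3 through the peroxide link, and O3 carries H3.

The step drawn here, read from left to right, is an oxidation of a selenide to the selenoxide by a peracid.

The left side holds two molecules, the selenide and peracetic acid. The right side also holds two: the selenoxide, with O3 drawn double-bonded to Se2, and acetic acid. New on the product side are Se2-O3 and H3-O4. Gone are O3-H3 and O3-O9. O3 leaves O9 and is bonded to Se2 on the right, and H3 passes from O3 to O4. Within the acid, C1-O4 drops to a single bond and O9-C1 rises to a double bond, so the hydroxyl oxygen on the right is O4 and the carbonyl oxygen is O9.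

Electronic energies in the gas phase are used throughout; by reaction energy is meant the difference between the separate, relaxed molecules of the two sides; the geometries come from B3LYP-D3(BJ)/def2-SVP and stay the same at both levels. At B3LYP/def2-SVP this step's reaction energy is -22.6 kcal/mol; at B3LYP-D3(BJ)/def2-SVP it is -23.3 kcal/mol; that is a shift of -0.7 kcal/mol. Over 36 counted steps of this class, shifts run from -1.5 kcal/mol to -0.8 kcal/mol in eight cases of ten, with a median of -1.0 kcal/mol; among those counted, this step lies over that span. As to a further step of the class, the reaction energy at B3LYP-D3(BJ)/def2-SVP is estimated as the one at B3LYP/def2-SVP less 1.0 kcal/mol, with a margin of 0.5 kcal/mol, that span's farthest reach from its median; the margin is on the shift between the two levels alone, not on how accurate either level is. Worked on this step, -22.6 kcal/mol less 1.0 kcal/mol makes -23.6 kcal/mol; the calculation at B3LYP-D3(BJ)/def2-SVP has -23.3 kcal/mol, 0.3 kcal/mol away, inside the margin; since the margin is the span's longer side, a step beyond the end nearer the median can still lie inside it.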